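What sits at the reacting atoms, read straight off the drawing: `Brc1ccc([C:2]#[N+:1][N-:6][C:5](c2ccccc2)=[O:7])cc1>>Brc1ccc(-[c:2]2[o:7][c:5](-c3ccccc3)[n:6][n:1]2)cc1`. C2 carries a benzene ring with a bromine para to the point of attachment, the para-bromophenyl group, and that group stays on C2 on both sides of the arrow. C5 carries a plain phenyl group, again on both sides. Each of these two carbons therefore bears one aryl group and no hydrogen. N1 and N6 bear no group at all: N1 is bonded to C2 and N6, and N6 is bonded to N1 and C5. O7 is terminal in the reactant, bonded to C5 alone. The reacting atoms make an open chain, C2, N1, N6, C5, O7, with the para-bromophenyl group at one end of it and the phenyl group on the carbon next to the other end. The reactant `[O:7]=[C:5]([N-:6][N+:1]#[C:2]c1ccc(Br)cc1)c1ccccc1` has a formal plus charge on N1 and a formal minus charge on N6, and it is neutral overall. The product `Brc1ccc(-c2nnc(-c3ccccc3)o2)cc1` has no formal charges.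

The step drawn here, read from left to right, is a ring closure of an N-acyl nitrile imine to a 1,3,4-oxadiazole.

The two ends of the chain, C2 and O7, are the atoms that meet. C2-O7 forms, and this new bond closes the ring. One bond forms in this step and none breaks; everything else is a change of order among bonds already present. C5-O7 starts as the double bond of the carbonyl group and drops to a single bond. N6-C5 starts as a single bond and rises to a double bond. C2-N1 is drawn as a triple bond in the reactant and is a double bond in the product once the ring is written with localised bonds. The two nitrogens stay bonded to each other. The product ring has five members: two carbons, two nitrogens and one oxygen, with the two nitrogens adjacent and the oxygen between the two carbons. The para-bromophenyl group and the phenyl group hang on the two ring carbons, and no bond to the bromine changes.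

How far a bond has come means the share that it has made of its change in Wiberg bond order between the path's two ends; energies are electronic, at B3LYP-D3(BJ)/def2-SVP, in the gas phase, counted from the minimum at the reactant end of the path. 6.3 kcal/mol is the barrier, -32.7 kcal/mol the reaction energy. At the saddle point C2-O7 measures 2.31 Å (bond order 0.21). The 44 steps of its class, computed alike, have a median of 16% for how far the forming bond has come at the saddle point, and eight of ten lie between 16% and 17%; here it is 16%: this step lies at the lower edge of that span, within a point of its end. These steps split at their median reaction energy, -31.9 kcal/mol: the more downhill half has its saddle points at a median of 16%, the other half at 17%: within a point of each other: in this class the two halves do not part; this step is of the more downhill half. Over 116 classes computed alike the classes' saddle points lie at a median of 27% in the most downhill third of the classes, by their median reaction energies (-107.7 kcal/mol to -31.9 kcal/mol), of 40% in the middle third and of 51% in the third at the uphill end (-6.0 kcal/mol to +37.8 kcal/mol); this step's class, at -31.9 kcal/mol, stands in the first third; for related steps textbooks know this direction, the more downhill the earlier the saddle point, as the Hammond postulate. Eight of ten or more of the steps of this step's class keep within one point of its median; allow for as much on a next step of the class. B3LYP-D3(BJ)/def2-SVP puts this step's reaction energy too high: on the same geometries ωB97M-V/def2-TZVP gives -41.5 kcal/mol. At ωB97M-V/def2-TZVP the median reaction energy for this step's class would be about -41 kcal/mol in place of -31.9 kcal/mol.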